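I start with what is drawn. The reactant is `NC1CC(=O)N1`, with labels `N[CH:1]1[NH:4][C:3](=O)[CH2:8]1`. It is a ring of four atoms: C1, N4, C3 and C8. C1 carries an amino group outside the ring and is bonded to the ring nitrogen N4. C3 is the carbonyl carbon. C8 is a methylene group between C1 and C3. The products are `[H]/[N:4]=[CH:1]/N` and `[CH2:8]=[C:3]=O`. I commit to the bookkeeping. C1-C8 breaks. N4-C3 breaks. C1-N4 rises to a double bond. C8-C3 rises to a double bond. The ring falls into two fragments.

What would one expect from the structures alone? The forecaster reasoned that stretching C1-C8 would put positive charge on C1. It thought that both nitrogens on C1 would steady that charge with their lone pairs. It reasoned that the charge left at C8 would be held by the neighbouring carbonyl group. The forecaster judged the amide bond N4-C3 to be the more reluctant of the two, so it expected C1-C8 to go first. It expected N4-C3 to give way only afterwards, so that the path would run in two stages through one transition state. The forecaster argued that the nitrogens should bring the barrier down, while it thought that splitting a ring into two fragments would still cost much bond energy. The forecaster pictured one bond largely gone and the other hardly touched at the top. It expected the transition state to sit midway between the two ends.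

Now I walk the path. I need conventions for that. On the energies: unless something else is named, an energy here is an electronic energy at B3LYP-D3(BJ)/def2-SVP in the gas phase, and a barrier is counted from the minimum at the reactant end of the path. On the bonds and atoms: the bond orders are of Wiberg's kind, in the IAO basis and the charges are IAO charges.

I look at the two ring bonds at a point in the opening part of the stretch. The calculation gives that at 25% of the stretch of the path in which the bonds change the electronic energy at B3LYP-D3(BJ)/def2-SVP in the gas phase is 29.9 kcal/mol above the minimum at the reactant end of the path, with C1-C8 at 2.05 Å (bond order 0.68), N4-C3 at 1.43 Å (1.02).

Which bond moves, and in what sequence? On the sequence: the blind forecast that C1-C8 would change before N4-C3 along the path holds: along the path C1-C8 changes before N4-C3.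

Does the path break into parts? On its shape: the forecast that the path would run in two stages does not hold: the path has a single stage.

Next I ask where the top is. The calculation gives that the transition state lies at 62% of the stretch of the path in which the bonds change. On its position: the blind forecast that the transition state would be central does not hold: judged by how far the bond changes have come, the transition state is late.

How high is that top? The calculation gives a 45.9 kcal/mol barrier in electronic energy above the minimum at the reactant end of the path at B3LYP-D3(BJ)/def2-SVP in the gas phase. Beside it stands a 50.1 kcal/mol barrier in electronic energy above the minimum at the reactant end of the path at ωB97M-V/def2-TZVP//B3LYP-D3(BJ)/def2-SVP in the gas phase. On the height: the blind forecast of 40.0 kcal/mol for the barrier in electronic energy above the minimum at the reactant end of the path at B3LYP-D3(BJ)/def2-SVP in the gas phase came out 5.9 kcal/mol too low.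

I finish at the product end and look at what remains between the two fragments. The calculation gives that at 100% of the stretch of the path in which the bonds change the electronic energy at B3LYP-D3(BJ)/def2-SVP in the gas phase is 29.8 kcal/mol above the minimum at the reactant end of the path, with C1-C8 at 2.98 Å (bond order 0.01), N4-C3 at 2.26 Å (0.13).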